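`C/[N:7]=[N+:8](\C)[N-:6]c1c(F)c(F)c(F)c(F)c1F.Cl[C:3]#[CH:9]>>C[N:7]1[N:8](C)[N:6](c2c(F)c(F)c(F)c(F)c2F)[CH:9]=[C:3]1Cl`

`CC(C)[N-:6]/[N+:8](C)=[N:7]/C.Cl[C:3]#[CH:9]>>CC(C)[N:6]1[N:8](C)[N:7](C)[C:3](Cl)=[CH:9]1`

Taken from left to right as drawn, the one reaction is a 1,3-dipolar cycloaddition of an azimine to an alkyne and so is the other.

The pentafluorophenyl member and the isopropyl member share one alkyne, with chlorine on C3 and hydrogen on C9, and one chain of three nitrogens, N7, N8 and N6, with a methyl group on N7 and a methyl group on N8. The left-hand side of each holds two separate molecules, the azimine and the alkyne. In the azimine, N7 is double-bonded to N8, N8 carries a positive formal charge and N6 a negative one. In the alkyne, C3 and C9 are joined by a triple bond. The right-hand side of each holds one molecule, a ring of five atoms: N7, N8, N6, C9 and C3, with both formal charges gone. The ring has two bonds that the left-hand side lacks: N7-C3, which puts the chlorine-bearing carbon on N7, and N6-C9, which puts the hydrogen-bearing carbon on N6. N7-N8 drops to a single bond, and C3-C9 drops from a triple to a double bond. The group that is changed is the one on N6: pentafluorophenyl, a benzene ring with five fluorines, bonded through a ring carbon, in one member; isopropyl, bonded through its central carbon, which carries two methyl groups, in the other. On both sides that group sits directly on N6, an atom whose bonds change; on the right-hand side N6 is a ring atom, bonded to N8 and C9.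

Reactants and products keep their gas-phase structures, and the solvent model is applied to these in a single-point calculation; either member's reaction energy is a difference between the separate, relaxed molecules of the two sides: right-hand side less left-hand side; reaction energies are ranked with their signs, the more negative being the lower, and not ranked at 1.0 kcal/mol or less apart; what is compared throughout is the electronic reaction energy at B3LYP-D3(BJ)/def2-SVP.

The pentafluorophenyl member's reaction energy in the gas phase amounts to -59.1 kcal/mol, the isopropyl member's to -61.6 kcal/mol: the isopropyl member is lower in reaction energy by 2.5 kcal/mol.

The pentafluorophenyl member has a reaction energy of -53.5 kcal/mol in a conductor-like polarizable continuum model of acetonitrile, the isopropyl member one of -57.1 kcal/mol, so that the isopropyl member lies 3.6 kcal/mol lower.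

Run the isopropyl member's reaction forwards and the pentafluorophenyl member's backwards, on paper: the energy of that exchange is the isopropyl member's reaction energy less the pentafluorophenyl member's.

The shifts from the gas phase to the conductor-like model of acetonitrile are +5.6 kcal/mol (the pentafluorophenyl member) and +4.5 kcal/mol (the isopropyl member); the difference was -2.5 kcal/mol and becomes -3.6 kcal/mol: a change of 1.1 kcal/mol.

In this class, where 570 pairs of 377 reactions are counted, a reaction energy shifts by 6.7 kcal/mol in the median, a difference by 1.4 kcal/mol (sizes only); eight in ten differences change by 3.1 kcal/mol at most; a lower member is named in the gas phase in 447 pairs; in the conductor-like model of acetonitrile that member stays lower in 399, gives way in 4, and the call is too close in 44; this pair was itself counted.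

Given a further pair from this class, the difference in the conductor-like model of acetonitrile can be put equal to the one in the gas phase, a rule that is off by 3.1 kcal/mol or less eight times out of ten; in 399 of the 447 ranked pairs the lower member stays the same; for a single reaction energy the median shift is 6.7 kcal/mol, two times the difference's 1.4 kcal/mol or more; what is measured is the change of medium, not the error of the continuum model.

In this pair the difference changes by 1.1 kcal/mol, within the rule's 3.1 kcal/mol; the ranking is the same both times: the isopropyl member lies lower in the gas phase and in the conductor-like model of acetonitrile.

How often such an estimate holds was counted on some computed cases of the class; for further cases it may hold less often.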